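`CO/[CH:3]=[CH:1]/COC/[CH:7]=[C:4](\C(F)(F)F)[CH:9]=[CH2:8]`

A methoxy group sits on C3 and a trifluoromethyl group on C4 in the open-chain reactant of `CO/[CH:3]=[CH:1]/COC/[CH:7]=[C:4](\C(F)(F)F)[CH:9]=[CH2:8]>>CO[C@H:3]1[CH2:8][CH:9]=[C:4](C(F)(F)F)[C@H:7]2COC[C@@H:1]21`. The step drawn here, read from left to right, is an intramolecular Diels-Alder reaction. The diene runs from C7 through C4 and C9 to C8, with a double bond between C7 and C4, a single bond between C4 and C9, and a double bond between C9 and C8. C8 is a methylene end and carries no substituent, and C9 bears one hydrogen. C4, an inner atom of the diene, bears the trifluoromethyl group in place of a hydrogen. C7, the other end of the diene, bears one hydrogen and one end of a tether. The dienophile is the C3-C1 double bond. C3 bears one hydrogen and the methoxy group, attached through its oxygen, while C1 bears one hydrogen and the other end of the tether. The tether is three atoms long, a methylene, an ether oxygen and a second methylene, and it links C1 to C7, so diene and dienophile belong to one molecule. Two bonds form: C8-C3 forms between the methylene end and the carbon bearing the methoxy group, and C7-C1 forms between the two carbons bearing the tether. C3-C1 drops to a single bond, C8-C9 drops to a single bond, C4-C7 drops to a single bond, and C9-C4 rises to a double bond. The product is bicyclic: a new six-membered carbocycle shares the new C7-C1 bond with a new five-membered ring that contains the ether oxygen. Barriers from the reactant at its lowest located minimum, in electronic energy, in the gas phase, on geometries optimised at B3LYP-D3(BJ)/def2-SVP. At B3LYP/def2-SVP this step's barrier is 25.2 kcal/mol, at B3LYP-D3(BJ)/def2-SVP 21.9 kcal/mol: a move by -3.3 kcal/mol. For that change the class's median is -7.3 kcal/mol over 329 steps computed alike; eight of ten lie between -9.0 kcal/mol and -4.6 kcal/mol; this step lies over the upper end of that span. In eight of ten or more of these steps the class's median, added to the barrier at B3LYP/def2-SVP, gave the barrier at B3LYP-D3(BJ)/def2-SVP to within 2.7 kcal/mol: on a next step of the class computed alike allow for that much. Held against this step: the sum, 17.9 kcal/mol, lies 4.0 kcal/mol from the barrier at B3LYP-D3(BJ)/def2-SVP, 21.9 kcal/mol: outside the allowance.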